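I start with the frontier orbitals of the two molecules in this reaction: `C1C[C:8](=[O+:4][O-:5])C1.Fc1cccc(C[SH:6])c1>>Fc1cccc(C[S:6][C:8]2([O:4][OH:5])CCC2)c1`. Partner A is `[O-:5][O+:4]=[C:8]1CCC1`, which bears O4, O5 and C8, and partner B is `Fc1cccc(C[SH:6])c1`, which bears H6 and S6. The calculation places the HOMO of partner A at -6.0 eV at B3LYP-D3(BJ)/def2-SVP and the LUMO of partner A at -1.9 eV at B3LYP-D3(BJ)/def2-SVP. Partner B has the HOMO of partner B at -6.5 eV at B3LYP-D3(BJ)/def2-SVP and the LUMO of partner B at -0.8 eV at B3LYP-D3(BJ)/def2-SVP. Which pairing of a filled orbital with an empty one lies closer? Setting the two pairings side by side, the gap from the HOMO of partner B to the LUMO of partner A at B3LYP-D3(BJ)/def2-SVP, 4.6 eV, is smaller than the gap from the HOMO of partner A to the LUMO of partner B at B3LYP-D3(BJ)/def2-SVP, 5.2 eV.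

As drawn, from left to right, this step is an addition of the S-H bond of a single thiol molecule across a carbonyl oxide, computed in the gas phase.

Now the drawn structures. Partner A is a four-membered carbon ring with the carbonyl oxide on one ring carbon. That carbon, C8, is double-bonded to O4, which bears a formal plus charge, and O5 at the end of the chain bears a formal minus charge. Besides O4, C8 is bonded to two ring methylene groups. In partner B, S6 holds H6 and is joined through a methylene group to a benzene ring, with the fluorine meta to that methylene group. On the way to the product, C8-S6 forms, O5-H6 forms, S6-H6 breaks and C8-O4 drops to a single bond.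

How far has each of these changed at the top of the path, and does the hydrogen travel on its own? The thiol begins with S6-H6 at 1.38 Å at the reactant end of the path. The saddle point then shows C8-S6 at 2.77 Å and O5-H6 at 1.51 Å and S6-H6 at 1.47 Å at the transition state. By bond order is meant the Wiberg bond order in the IAO basis, at B3LYP-D3(BJ)/def2-SVP. The same structure has a C8-S6 bond order of 0.19 at the transition state and an O5-H6 bond order of 0.24. On average the three forming and breaking bonds stand at 20% of their change in bond order, and the transition state is early. The path runs in one stage, and along the path O5-H6 and S6-H6 change together. The saddle point has a single imaginary frequency of 305i cm-1, and of the stretching of the three forming and breaking bonds in the imaginary mode, O5-H6 makes up 70%.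

What does it cost to bend each partner into that shape, and what comes back from their contact? Unless something else is named, an energy here is a free energy (low modes after Grimme, 1 M) at ωB97M-V/def2-TZVP on geometries from B3LYP-D3(BJ)/def2-SVP in the gas phase and a barrier is counted from the separated molecules. For the bending, the electronic distortion energy of partner A at B3LYP-D3(BJ)/def2-SVP in the gas phase, 6.0 kcal/mol, and that of partner B, 5.4 kcal/mol, are about the same. Against that cost stands an electronic interaction energy of -25.2 kcal/mol between the two distorted partners at the transition state at B3LYP-D3(BJ)/def2-SVP in the gas phase.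

How high is the barrier, then? The calculation gives a 3.8 kcal/mol barrier above the separated molecules, in free energy (low modes after Grimme, 1 M) at ωB97M-V/def2-TZVP//B3LYP-D3(BJ)/def2-SVP in the gas phase. And where does the step end? The adduct on the right of the drawing lies at a reaction energy that comes to -34.5 kcal/mol between the separate, relaxed molecules of the two sides, in free energy (low modes after Grimme, 1 M) at ωB97M-V/def2-TZVP//B3LYP-D3(BJ)/def2-SVP in the gas phase.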